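Look at the bonds that have to be made in `FC(F)(F)c1ccc([N:7]=[N+:1]=[N-:4])cc1.C[C:9]#[C:3]Br>>C[c:9]1[n:4][n:1][n:7](-c2ccc(C(F)(F)F)cc2)[c:3]1Br`. Two bonds have to form, N7-C3 and N4-C9. And what has to be broken? No bond comes apart outright: N1-N4 and C3-C9 are both still there in the product, as ring bonds.

Start with the azide, `[N-:4]=[N+:1]=[N:7]c1ccc(C(F)(F)F)cc1`. Its three nitrogens run in a chain, N7, N1, N4. N7 carries the aromatic ring, N1 bears the formal positive charge and N4 the formal negative charge. The trifluoromethyl group stands para to N7 on that ring.

Now take the partner, `C[C:9]#[C:3]Br`. You see a triple bond between C3 and C9, with bromine on C3 and a methyl group on C9.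

Which end of the azide meets which end of the alkyne? Read it off the product, `C[c:9]1[n:4][n:1][n:7](-c2ccc(C(F)(F)F)cc2)[c:3]1Br`. N7, the end with the aromatic ring, is joined to C3, the carbon with the bromine. N4, the bare end, is joined to C9, the carbon with the methyl group. Walk round the new ring and you count five atoms: N7, N1, N4, C9, C3, and then back to N7.

Now count the neighbours at each end. In the alkyne, C3 has C9 and the bromine; in the product it has C9, the bromine and N7. C9 likewise gains N4 and keeps its methyl group. N4 has one neighbour in the azide, N1, and two in the product, N1 and C9.

What about the three remaining bonds? C3-C9, drawn as a triple bond in the alkyne, is a ring bond in the product, and so are N1-N4 and N1-N7, drawn as double bonds in the azide. The formal charges on N1 and N4 are gone as well: the product as drawn carries none. N7-C3 and N4-C9 form in the same step, with no intermediate on the way from the two partners to the ring.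

So how high is the barrier to that step? No structure was relaxed in a solvent: each number there rests on single points at the gas-phase geometries and is set against the gas phase; energies are electronic, at B3LYP-D3(BJ)/def2-SVP, the barrier counted from the complex of the two partners; 0.5 kcal/mol or less counts as about the same. The calculation finds a barrier of 21.9 kcal/mol in the gas phase. In acetonitrile the conductor-like model raises the barrier by 1.0 kcal/mol and SMD raises it by 0.1 kcal/mol: the second counts as about the same as in the gas phase. In toluene the conductor-like model raises the barrier by 0.5 kcal/mol and SMD lowers it by 0.7 kcal/mol: the first counts as about the same as in the gas phase. In the conductor-like model the barrier comes out about the same in acetonitrile and in toluene: 0.5 kcal/mol apart. Charges are IAO charges. The labelled atoms are N7, N1 and N4 of the azide and C3 and C9 of the alkyne: N7-C3 and N4-C9 form at them, and N1-N4, N1-N7 and C3-C9 change their bond order. Signs aside, the labelled atoms bear 0.27 e less charge at the transition state than at the reactant end of the path. Take 100 steps computed alike whose labelled atoms bear over 0.10 e less charge, signs aside, at the transition state: acetonitrile in the conductor-like model lowers the barrier in 31 of them, leaves it about the same in 37 and raises it in 32; this step is among the 32 with the higher barrier; in SMD acetonitrile leaves this step's barrier about the same.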